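`C[Si](C)(C)[N:9]=[N+:1]=[N-:2].C/[CH:8]=[CH:7]/C=O>>C[Si](C)(C)[N:9]1[N:1]=[N:2][C@@H:8](C)[C@@H:7]1C=O`

`Fc1ccc([N:9]=[N+:1]=[N-:2])cc1.C/[CH:8]=[CH:7]/C=O>>C[C@@H:8]1[N:2]=[N:1][N:9](c2ccc(F)cc2)[C@H:7]1C=O`

As drawn, from left to right, either reaction is a 1,3-dipolar cycloaddition of an azide to an alkene.

The single change between the two structures is the group on N9: a trimethylsilyl group in the trimethylsilyl member, a 4-fluorophenyl group in the 4-fluorophenyl member. In the trimethylsilyl member, a silicon atom carrying three methyl groups is bonded to N9. In the 4-fluorophenyl member, a benzene ring is bonded to N9 through one ring carbon, and fluorine stands on the ring carbon opposite that one. Each azide has its three nitrogens in a chain N9, N1, N2, with a formal positive charge on the central N1 and a formal negative charge on the terminal N2. The partner in both members is crotonaldehyde, whose double bond C7-C8 carries a formyl group on C7 and a methyl group on C8, trans to each other. Two bonds form in both members: N9-C7 and N2-C8. N9 is therefore an atom that gains a bond, and the changed group sits directly on it. N9-N1 drops to a single bond, and C7-C8 drops to a single bond; as drawn, no bond breaks. Each product is a triazoline, a ring of five atoms: N9, N1, N2, C8 and C7, with a double bond between N1 and N2. N9 keeps its group, C7 carries the formyl group and C8 the methyl group, and both ring carbons are stereocentres.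

No structure is optimised anew for either level: the geometries are those of B3LYP-D3(BJ)/def2-SVP; the zero of both barriers is the separated molecules; the kind of energy and the medium stay the same throughout: electronic energy, in the gas phase; no lower barrier is named where the two lie within 1.0 kcal/mol. The barriers at B3LYP/def2-SVP are 23.1 kcal/mol for the trimethylsilyl member and 21.6 kcal/mol for the 4-fluorophenyl member; the 4-fluorophenyl member's is the lower by 1.5 kcal/mol. At B3LYP-D3(BJ)/def2-SVP the calculation gives 14.1 kcal/mol for the trimethylsilyl member and 13.6 kcal/mol for the 4-fluorophenyl member; at 0.5 kcal/mol apart the two are too close to call. Set against B3LYP/def2-SVP, B3LYP-D3(BJ)/def2-SVP moves the trimethylsilyl member's barrier by -9.0 kcal/mol and the 4-fluorophenyl member's by -8.0 kcal/mol; with its sign, as the 4-fluorophenyl member's barrier less the trimethylsilyl member's, the gap reads -1.5 kcal/mol and then -0.5 kcal/mol: a move of 1.0 kcal/mol. Among 648 counted pairs that 640 reactions of the class form, a single barrier moves by a median of 7.5 kcal/mol, the gap of a pair by a median of 0.6 kcal/mol, signs left aside; eight of ten gaps stay within 1.2 kcal/mol; counted over the 355 pairs whose gap is called at B3LYP/def2-SVP: the same order at B3LYP-D3(BJ)/def2-SVP in 294, the other order in 1, too close to call in 60; this pair is among those counted. As for a further pair of this class, take the gap at B3LYP/def2-SVP as the estimate of the gap at B3LYP-D3(BJ)/def2-SVP, usually to within 1.2 kcal/mol; against a gap's 0.6 kcal/mol, a barrier's own median move is 7.5 kcal/mol: twice as much or more; these numbers are on the change of level alone, not on how true either level is. This pair's own move of the gap, 1.0 kcal/mol, lies within the 1.2 kcal/mol that covers eight cases of ten; and the order that is called at B3LYP/def2-SVP cannot be called at B3LYP-D3(BJ)/def2-SVP.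

How often such an estimate holds was counted on some computed cases of the class; for further cases it may hold less often.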